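Question: for `C[CH2:2][CH:7]=O.[H]/N=[CH:6]/[NH:5]N>>[H]/N=[CH:6]\[CH2:2]C.N[NH:5][CH:7]=O`, which bonds change, what does the saddle point look like, and how high is the barrier?

Begin with the groups on the reacting atoms. In `C[CH2:2][CH:7]=O`, C2 is a methylene carbon that carries a methyl group and is bonded to C7, the carbon of the aldehyde group. C7 bears a hydrogen and a double bond to oxygen. In `[H]/N=[CH:6]/[NH:5]N`, C6 carries a hydrogen and a double bond to an imine nitrogen, and it is singly bonded to N5. N5 bears a hydrogen and an amino group.

Set beside the products, `[H]/N=[CH:6]\[CH2:2]C` and `N[NH:5][CH:7]=O`, four bonds have to change. C2-C7 breaks and N5-C6 breaks. C2-C6 forms and C7-N5 forms. The ethyl group goes from the aldehyde carbon to the imine carbon, and the hydrazine unit goes to the aldehyde carbon. No hydrogen changes its place. The reacting atoms C2, C7, N5 and C6 form a ring of four atoms at the transition state, and both double bonds are drawn double on either side.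

What would one expect from the structures alone? The forecaster reasoned that an exchange of two single bonds in a four-membered ring is electronically disfavoured, so the barrier should be very high. It reasoned that two bonds being broken and two being made would have to be paid for at once. The carbonyl group was expected to help only modestly by taking up electron density from the lone pair of N5. The forecaster thought that N5-C6 would be given up reluctantly, since it pictured the lone pair of N5 as delocalised into the imine. For the geometry, the forecaster judged C2-C7 the weakest of the four bonds, so it should be stretched furthest. The new C2-C6 contact was expected to be long, since C6 would have to loosen its hold on N5. The forecaster concluded that the cleavage of C2-C7 would be further along than the making of C2-C6.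

Now the transition state itself. The calculation gives C2-C6 at 2.13 Å and C7-N5 at 1.52 Å and C2-C7 at 2.34 Å and N5-C6 at 1.51 Å at the transition state. On the forming carbon-carbon contact: the forecast of 2.25 Å for C2-C6 was 0.12 Å too long, which counts as a hit. On the breaking carbon-carbon bond: the forecast of 2.15 Å for C2-C7 was 0.19 Å too short.

How far has each bond come? A convention is needed here: charges are IAO charges and bond orders are Wiberg bond orders in the IAO basis, at B3LYP-D3(BJ)/def2-SVP on the data set's geometries. For the two breaking bonds, C2-C7 has made 76% of its change in bond order at the transition state, and N5-C6 has made 29% of its change in bond order. For the two forming bonds, C2-C6 has made 40% of its change in bond order, and C7-N5 has made 65% of its change in bond order. On the two bonds at C2: the blind forecast that C2-C7 would be further along than C2-C6 at the transition state holds: C2-C7 is further along than C2-C6 at the transition state. On the two bonds at N5: at the transition state, C7-N5 is further along than N5-C6. Where does the charge sit on the carbon that changes partners? The calculation finds C2 with a charge of -0.42 e at the transition state and C7 with a charge of 0.27 e. Over the whole ring, the four forming and breaking bonds have made 53% of their change in bond order on average, and the saddle point is central.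

Only now the energies, with their convention: unless something else is named, an energy here is an electronic energy at B3LYP-D3/TZVP in the gas phase, and a barrier is counted from the separate reactants, each as the data set optimised it on its own. The RGD1 data set gives the energies, at B3LYP-D3/TZVP; ours, on the set's geometries, are the bond orders and charges, at B3LYP-D3(BJ)/def2-SVP; the set assigned the saddle point to this reaction with a trained classifier, and it reports no path followed from it at a DFT level. The calculation gives a 68.2 kcal/mol barrier in electronic energy at B3LYP-D3/TZVP in the gas phase (above the separate reactants, each as the data set optimised it on its own). On this height: the blind forecast of 75.0 kcal/mol for the barrier in electronic energy at B3LYP-D3/TZVP in the gas phase (above the separate reactants, each as the data set optimised it on its own) was 6.8 kcal/mol too high. Between the two sides the calculation gives a -7.7 kcal/mol reaction energy in electronic energy at B3LYP-D3/TZVP in the gas phase (between the molecules of the two sides, each as the data set optimised it on its own). For the way back it gives a reverse barrier of 76.0 kcal/mol in electronic energy at B3LYP-D3/TZVP in the gas phase (above the separate products, each as the data set optimised it on its own).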